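On the alkene `[CH2:5]=[C:8](C)C`, C8 bears two methyl groups and C5 is a bare methylene end. The peracid `N#Cc1cccc([C:7](=[O:9])[O:10][OH:1])c1` has its aromatic ring on C7, with O10 bonded to C7, O1 bonded to O10, and H1 bonded to O1; O9 is the carbonyl oxygen on C7. As drawn, `C[C:8](C)=[CH2:5].N#Cc1cccc([C:7](=[O:9])[O:10][OH:1])c1>>C[C:8]1(C)[CH2:5][O:1]1.N#Cc1cccc([C:7]([OH:9])=[O:10])c1` carries O1 onto both alkene carbons: C5-O1 and C8-O1 form, H1-O9 forms, and O1-O10 and O1-H1 break. The second member differs in one group: in `[CH2:5]=[C:8](C)CC#N`, a cyanomethyl group replaces one methyl group on C8. That group stands on an atom that forms a new bond, with one methylene between C8 and the cyano group. The peracid is the same in both.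

The forecaster reasoned that the peracid would act as the electrophile toward the double bond. It expected the barrier to depend chiefly on how much electron density the alkene could offer. The two methyl groups should give a fairly nucleophilic double bond. The forecaster argued that the cyano group would deplete the double bond by induction through the methylene. The forecaster expected the methyl member to have the lower barrier. The forecaster judged that the intervening methylene would attenuate the pull and keep the gap moderate.

Unless something else is named, an energy here is an electronic energy at ωB97M-V/def2-TZVP on geometries from B3LYP-D3(BJ)/def2-SVP in the gas phase and a barrier is counted from the separated molecules. On the ordering of the two members, the blind forecast that the methyl member would have the lower barrier holds: the barrier in electronic energy above the separated molecules at ωB97M-V/def2-TZVP//B3LYP-D3(BJ)/def2-SVP in the gas phase for the methyl member, 18.4 kcal/mol, is lower than that for the cyanomethyl member, 21.3 kcal/mol. The blind forecast of 2.5 kcal/mol for the gap by which the methyl member would lie below the other, both barriers taken in electronic energy above the separated molecules at ωB97M-V/def2-TZVP//B3LYP-D3(BJ)/def2-SVP in the gas phase, came out 0.4 kcal/mol too small, which counts as a hit. In the calculation, with the cyanomethyl group in place of one methyl group on C8, the barrier in electronic energy above the separated molecules at ωB97M-V/def2-TZVP//B3LYP-D3(BJ)/def2-SVP in the gas phase of the cyanomethyl member lies 2.9 kcal/mol above that of the methyl member.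

Now the two transition states, bond by bond. By bond order is meant the Wiberg bond order in the IAO basis, at B3LYP-D3(BJ)/def2-SVP. The group stands on C8, and the bond to ask about next is C8-O1. C8-O1 at the transition state of the methyl member, 2.17 Å, is longer than that bond at the transition state of the cyanomethyl member, 2.09 Å. Each member also has C5-O1 to set beside it: C8-O1 at the transition state of the methyl member, 2.17 Å, is longer than C5-O1, 2.08 Å, and C5-O1 at the transition state of the cyanomethyl member, 2.08 Å, and C8-O1, 2.09 Å, are about the same. At the transition state of the cyanomethyl member, C5-O1 and C8-O1 are about equally far along.

On the proton's side, the bond to ask about is H1-O9, on the carbonyl oxygen O9. H1-O9 at the transition state of the methyl member, 1.67 Å, is longer than that bond at the transition state of the cyanomethyl member, 1.61 Å. O1-O10 enters through each member's own facts: at the transition state of the methyl member, O1-O10 is further along than H1-O9, and at the transition state of the cyanomethyl member, H1-O9 is less advanced than O1-O10. The remaining quantities come as one finding: the two members are about the same in the C5-O1 distance, the O1-H1 distance, the O1-O10 distance, the mean share of their change in bond order that the several forming and breaking bonds have made and the synchronicity, all at the transition state. Along the path, the transition state is early in both members.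

The step ends in `CC1(C)CO1` or `C[C@]1(CC#N)CO1`, each with the carboxylic acid `N#Cc1cccc(C(=O)O)c1`. The reaction energy in electronic energy between the separate, relaxed molecules of the two sides at ωB97M-V/def2-TZVP//B3LYP-D3(BJ)/def2-SVP in the gas phase for the methyl member, -52.6 kcal/mol, and that for the cyanomethyl member, -52.5 kcal/mol, are about the same.

How does the barrier go with the C8-O1 distance at the transition state?

In this pair the lower barrier in electronic energy above the separated molecules at ωB97M-V/def2-TZVP//B3LYP-D3(BJ)/def2-SVP in the gas phase goes with the longer C8-O1 distance at the transition state.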